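`O=C1CC[N+:2](=[CH2:6])[N-:7]1.C[CH:4]=[CH2:5]>>C[C@@H:4]1[N:7]2C(=O)CC[N:2]2[CH2:6][CH2:5]1`

`O=C1CC[N+:2](=[CH2:6])[N-:7]1.CC(=O)N[CH:4]=[CH2:5]>>CC(=O)N[C@H:4]1[N:7]2C(=O)CC[N:2]2[CH2:6][CH2:5]1`

Each of the two reactions drawn here, read from left to right, is a 1,3-dipolar cycloaddition of an azomethine imine to an alkene.

Both the methyl member and the acetamido member start from the same azomethine imine, a five-membered ring built from a carbonyl carbon, two methylene carbons and two neighbouring nitrogens. N2 carries the positive charge and a double bond out of the ring to the methylene carbon C6. N7 carries the negative charge and sits beside the carbonyl carbon. The three atoms that react on this partner are C6, N2 and N7. The alkene also has a constant end: C5 is a plain methylene carbon, double-bonded to C4. In both reactions, C6-C5 forms and N7-C4 forms. C6-N2 drops to a single bond, and C5-C4 drops to a single bond. The one change between the members is the group on C4. In the methyl member the alkene is propene and C4 carries a methyl group. In the acetamido member C4 carries an acetamido group, attached through its nitrogen. Either way, the group sits directly on an atom that gains a bond. Each product holds two five-membered rings that share a nitrogen-nitrogen bond, and the carbonyl group stays in the original ring. In the product, C4 is a ring carbon bonded to N7 and C5, and it still bears its group.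

At 1.0 kcal/mol or less a gap counts as too close to call; a barrier means, for both members, the height above the separated molecules; all barriers here are electronic energies in the gas phase; the energies at both levels rest on the geometries optimised at B3LYP-D3(BJ)/def2-SVP. The members are compared by their endo transition states, and the exo ones are left out.

At M06-2X/def2-TZVP one finds a barrier of 10.7 kcal/mol for the methyl member and of 5.3 kcal/mol for the acetamido member: the acetamido member has the lower barrier, by 5.4 kcal/mol.

The methyl member's barrier stands at 10.1 kcal/mol and the acetamido member's at 4.6 kcal/mol at ωB97M-V/def2-TZVP, a gap of 5.5 kcal/mol with the acetamido member as the lower.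

The methyl member's barrier moves by -0.6 kcal/mol from M06-2X/def2-TZVP to ωB97M-V/def2-TZVP, the acetamido member's by -0.7 kcal/mol; the acetamido member's barrier less the methyl member's makes a gap of -5.4 kcal/mol before the change and of -5.5 kcal/mol after, a move of 0.1 kcal/mol.

Across 242 counted pairs of 267 reactions in this class, barriers move by 0.7 kcal/mol in the median, gaps by 0.2 kcal/mol, each taken without its sign; in eight of ten pairs the gap moves by 0.4 kcal/mol at most; of the 189 pairs with a called gap at M06-2X/def2-TZVP the order is the same at ωB97M-V/def2-TZVP for 182, the other way round for none and too close to call for 7; this pair is among those counted.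

With a further pair of the class in view, the estimate of the gap at ωB97M-V/def2-TZVP is the gap at M06-2X/def2-TZVP, to within 0.4 kcal/mol in eight cases of ten; a single barrier is another matter: its median move, 0.7 kcal/mol, is at least twice the gap's, 0.2 kcal/mol; these numbers leave aside how near either level comes to the truth.

This pair's own move of the gap, 0.1 kcal/mol, lies within the 0.4 kcal/mol that covers eight cases of ten; the order of the two holds, with the acetamido member the lower at M06-2X/def2-TZVP as at ωB97M-V/def2-TZVP.

How often such an estimate holds was counted on some computed cases of the class; for further cases it may hold less often.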